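The step, as drawn: `CC[CH:6]([OH:8])[CH2:2][CH3:7]>>CC[CH:6]=[O:8].[CH2:7]=[CH2:2].[H][H]`. In this step, as in every member of its class, a hydrogen-hydrogen bond forms, a carbon-carbon bond breaks, a carbon-hydrogen bond breaks, a hydrogen-oxygen bond breaks, a carbon-carbon single bond becomes a double bond and a carbon-oxygen single bond becomes a double bond; the members are steps that start from one molecule, all from two public data sets and recomputed here. Of a structure only the changing bonds, and which of them have an atom in common, decide on membership; 8 non-hydrogen atoms is the largest member's size. The reactant is a secondary alcohol of five carbons, with a hydroxyl group on the middle carbon, C6. O8 is the oxygen of that group and H8 is its hydrogen. Besides O8, C6 bears one hydrogen, an ethyl group that has no label, and the methylene carbon C2 of a second ethyl group. C7 is the methyl carbon at the end of that second ethyl group, and H7 is one of its three hydrogens. Three bonds break: O8-H8, C7-H7 and C6-C2. One new bond forms, H8-H7, between the hydroxyl hydrogen and a methyl hydrogen. C6-O8 rises to a double bond, and C2-C7 rises to a double bond. At the saddle point H7, H8, O8, C6, C2 and C7 form a ring of six atoms. One molecule becomes three. The products are propanal, in which C6 bears its hydrogen and the unlabelled ethyl group; ethene, with two hydrogens on each of C2 and C7; and a hydrogen molecule. Geometries from B3LYP-D3(BJ)/def2-SVP; on them electronic energies in the gas phase, barriers from the minimum at the reactant end of the path. Between M06-2X/def2-TZVP and ωB97M-V/def2-TZVP this step's barrier moves by +0.2 kcal/mol: from 90.1 kcal/mol to 90.3 kcal/mol. Among the 42 steps of its class computed alike the median move is +0.2 kcal/mol; between -1.0 kcal/mol and +0.6 kcal/mol lie eight of ten: this step lies inside that span. A small median move, +0.2 kcal/mol: the allowance is what to mind; what carries over to a next step computed alike is the barrier at M06-2X/def2-TZVP plus the class's median, with an allowance of 1.2 kcal/mol, as an estimate of the barrier at ωB97M-V/def2-TZVP: in the class itself that held for eight of ten or more of the steps. Left as it stands, this step's 90.1 kcal/mol at M06-2X/def2-TZVP lies 0.2 kcal/mol from its barrier at ωB97M-V/def2-TZVP; once the median is added the distance is 0.0 kcal/mol (the sum: 90.3 kcal/mol): within the allowance. This step belongs to the 42 steps counted.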